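`c1ccc([N+:3](=[CH2:7])[O-:8])cc1.C[C:9]#[CH:1]>>C[C:9]1=[CH:1][CH2:7][N:3](c2ccccc2)[O:8]1`

`CC[N+:3](=[CH2:7])[O-:8].C[C:9]#[CH:1]>>CC[N:3]1[CH2:7][CH:1]=[C:9](C)[O:8]1`

The two reactions drawn here belong to one class: read from left to right, each is a 1,3-dipolar cycloaddition of a nitrone to an alkyne.

The single change between the two structures is the group on N3: a phenyl group in the phenyl member, an ethyl group in the ethyl member. Everything else in the two drawings is identical. In each nitrone, N3 carries a formal positive charge, is double-bonded to the methylene carbon C7 and is singly bonded to O8, which carries a formal negative charge. The other molecule, in both members, is propyne: C1 is its terminal carbon and bears a hydrogen, C9 is the inner carbon and bears the methyl group, and a triple bond joins the two. In both reactions the bond C7-C1 forms and the bond O8-C9 forms, and no bond breaks. C7-N3 drops to a single bond, and C1-C9 becomes a double bond. The varied group is bonded directly to N3, an atom that forms no new bond and stands next to C7 and O8, the two nitrone atoms that do. Each product is a neutral five-membered ring of N3, C7, C1, C9 and O8, with a methyl group on C9 and a hydrogen on C1. The product of the phenyl member has the phenyl group on N3, and that of the ethyl member has the ethyl group there.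

The energies at both levels rest on the geometries optimised at B3LYP-D3(BJ)/def2-SVP; all barriers here are electronic energies in the gas phase; either member's barrier starts from the separated molecules; two barriers that lie 1.0 kcal/mol or less apart count as too close to call. The barriers at B3LYP-D3(BJ)/def2-SVP are 5.3 kcal/mol for the phenyl member and 8.8 kcal/mol for the ethyl member: the two lie 3.5 kcal/mol apart, and the phenyl member has the lower barrier. The phenyl member comes to a barrier of 9.2 kcal/mol at B3LYP-D3(BJ)/def2-TZVP, the ethyl member to one of 13.1 kcal/mol: the two lie 3.9 kcal/mol apart, and the phenyl member has the lower barrier. From B3LYP-D3(BJ)/def2-SVP to B3LYP-D3(BJ)/def2-TZVP the phenyl member's barrier moves by +3.9 kcal/mol and the ethyl member's by +4.3 kcal/mol; the ethyl member's barrier less the phenyl member's makes a gap of +3.5 kcal/mol before the change and of +3.9 kcal/mol after, a move of 0.4 kcal/mol. Among 266 counted pairs that 274 reactions of the class form, a barrier's move has a median size of 4.9 kcal/mol, a gap's move one of 0.4 kcal/mol, and eight of ten gaps move by no more than 0.8 kcal/mol; 183 of the pairs have a gap that is called at B3LYP-D3(BJ)/def2-SVP: at B3LYP-D3(BJ)/def2-TZVP the order is kept in 165 of these, turned round in none and too close to call in 18; the count takes in this pair too. Turning to a further pair of the class, the estimate of the gap at B3LYP-D3(BJ)/def2-TZVP is the gap at B3LYP-D3(BJ)/def2-SVP, to within 0.8 kcal/mol in eight cases of ten; a single barrier is another matter: its median move, 4.9 kcal/mol, is at least twice the gap's, 0.4 kcal/mol; these numbers leave aside how near either level comes to the truth. This pair's gap moves by 0.4 kcal/mol, within the allowance of 0.8 kcal/mol; and the order stands: the lower barrier is the phenyl member's at B3LYP-D3(BJ)/def2-SVP and at B3LYP-D3(BJ)/def2-TZVP.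

How often such an estimate holds was counted on some computed cases of the class; for further cases it may hold less often.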